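I start with the drawing: `C[N:7]([C:6](c1cccnc1)=[O:3])[SiH:1](C)C>>C/[N:7]=[C:6](\c1cccnc1)[O:3][SiH:1](C)C`. N7 carries a methyl group, the silyl group and C6. C6 carries O3 as a carbonyl oxygen, and it also carries the pyridine ring. Si1 carries two methyl groups and one hydrogen. On the left, Si1, N7, C6 and O3 form a chain. On the right, silicon sits on O3. Si1-O3 forms. Si1-N7 breaks. N7-C6 rises to a double bond. C6-O3 drops to a single bond. The pyridine ring stays as drawn.

As drawn, from left to right, this step is a 1,3-shift of a silyl group from nitrogen to oxygen.

What should this cost? The forecaster pictured silicon held by both N7 and O3. It reasoned that silicon would tolerate such a hypervalent arrangement well. It thought O3 could reach silicon with little reorganisation. The forecaster argued that the pyridine ring would withdraw electron density. It expected O3 to be a somewhat weaker nucleophile toward silicon. It expected that to push the barrier up.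

And where should the step end? The forecaster reasoned that the silicon-oxygen bond would be stronger than the silicon-nitrogen bond. It reasoned that the imine-type bond would be weaker than the carbonyl. It judged that these effects would largely cancel. It expected the step to be close to thermoneutral and slightly downhill.

Now I need an energy. The level is ωB97M-V/def2-TZVP//B3LYP-D3(BJ)/def2-SVP in the gas phase and the energies are given in electronic energy, unless something else is named; a barrier is counted from the reactant at its lowest located minimum. The silyl group meets a barrier in electronic energy above the reactant at its lowest located minimum at ωB97M-V/def2-TZVP//B3LYP-D3(BJ)/def2-SVP in the gas phase that comes to 12.9 kcal/mol. The blind forecast of 24.0 kcal/mol for the barrier in electronic energy above the reactant at its lowest located minimum at ωB97M-V/def2-TZVP//B3LYP-D3(BJ)/def2-SVP in the gas phase lies 11.1 kcal/mol over the calculated value.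

Does the method move that value? I keep the geometries and swap the energy method. On the geometries optimised at B3LYP-D3(BJ)/def2-SVP, the saddle point's and those of the minima on both sides, the barrier in electronic energy above the reactant at its lowest located minimum in the gas phase comes to 14.5 kcal/mol at B3LYP-D3(BJ)/def2-SVP, 13.5 kcal/mol at B3LYP-D3(BJ)/6-31G(d), 16.3 kcal/mol at M06-2X/6-311+G(d,p), 14.2 kcal/mol at M06-2X/def2-TZVP and 12.9 kcal/mol at ωB97M-V/def2-TZVP. One functional appears there with two basis sets. I take those two in turn. Set against B3LYP-D3(BJ)/def2-SVP, M06-2X/6-311+G(d,p)//B3LYP-D3(BJ)/def2-SVP raises the barrier, counted from the reactant at its lowest located minimum, by 1.8 kcal/mol, both in electronic energy in the gas phase. Now its partner. Set against B3LYP-D3(BJ)/def2-SVP, M06-2X/def2-TZVP//B3LYP-D3(BJ)/def2-SVP moves the barrier, counted from the reactant at its lowest located minimum, by 0.3 kcal/mol, which counts as about the same, both in electronic energy in the gas phase.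

That leaves the destination. The step costs a 1.9 kcal/mol reaction energy in electronic energy between the minima at the two ends of the path at ωB97M-V/def2-TZVP//B3LYP-D3(BJ)/def2-SVP in the gas phase. I also note a 3.3 kcal/mol reaction energy in electronic energy between the minima at the two ends of the path at B3LYP-D3(BJ)/def2-SVP in the gas phase. I write down a 1.9 kcal/mol reaction energy in electronic energy between the separate, relaxed molecules of the two sides at ωB97M-V/def2-TZVP//B3LYP-D3(BJ)/def2-SVP in the gas phase. The blind forecast of -1.0 kcal/mol for the reaction energy in electronic energy between the separate, relaxed molecules of the two sides at ωB97M-V/def2-TZVP//B3LYP-D3(BJ)/def2-SVP in the gas phase lies 2.9 kcal/mol under the calculated value.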